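Which bonds have to be made and broken, between which labelled atoms, in `COC(=O)[C:3]1=[C:8](c2cccc([N+](=O)[O-])c2)[CH2:2][N:9]=[N:6][CH2:1]1>>COC(=O)[C:3]([C:8](c1cccc([N+](=O)[O-])c1)=[CH2:2])=[CH2:1].[N:9]#[N:6]`, and what stands at the reacting atoms?

The step drawn here, read from left to right, is a retro-Diels-Alder loss of dinitrogen from a 3,6-dihydropyridazine to a diene.

C2-N9 and C1-N6 break, and no two atoms that are unbonded on the left side are bonded on the right side. The left side is one molecule, `COC(=O)[C:3]1=[C:8](c2cccc([N+](=O)[O-])c2)[CH2:2][N:9]=[N:6][CH2:1]1`, with a six-membered ring of four carbons and two nitrogens. In this ring N6 and N9 are joined by a double bond, with N9 bonded to C2 and N6 bonded to C1. C1 and C2 are methylene carbons, each carrying two hydrogens. C3 and C8 are the two remaining ring carbons, joined by a double bond and carrying no hydrogen. The right side is two molecules. One is dinitrogen, `[N:9]#[N:6]`, which consists of N6 and N9 alone. The other is the diene, `[CH2:1]=[C:3]([C:8](=[CH2:2])c1cccc([N+](=O)[O-])c1)C(=O)OC`, an open chain of four carbons in the order C1, C3, C8, C2, with a methylene end at each terminus. C2-C8 rises to a double bond. C3-C1 rises to a double bond. C8-C3 drops to a single bond. N6-N9 rises to a triple bond. C3 carries a methyl ester group, attached through its carbonyl carbon. C8 carries a benzene ring, attached through one ring carbon, and that benzene ring has a nitro group in the meta position.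

Both levels are run on one set of geometries, from B3LYP-D3(BJ)/def2-SVP; the comparison is of electronic energies in the gas phase; each reaction energy is taken between the separate, relaxed molecules of the two sides.

This step's reaction energy is -29.3 kcal/mol at B3LYP-D3(BJ)/def2-SVP and -36.1 kcal/mol at ωB97M-V/def2-TZVP: a shift of -6.8 kcal/mol.

In this class, with 345 steps counted, shifts run from -6.5 kcal/mol to -3.4 kcal/mol in eight cases of ten, with a median of -5.0 kcal/mol; this step is among those counted and lies under that span.

On a further step of the class, the class's rule gives that step's reaction energy at ωB97M-V/def2-TZVP as the one at B3LYP-D3(BJ)/def2-SVP less 5.0 kcal/mol; 1.6 kcal/mol is the margin, that span's farthest reach from its median; what the margin covers is the shift's spread among the counted steps, not the error of either level.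

Worked on this step, -29.3 kcal/mol less 5.0 kcal/mol makes -34.3 kcal/mol, against -36.1 kcal/mol at ωB97M-V/def2-TZVP; the difference, 1.8 kcal/mol, is outside the margin.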